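`C/[N+:9]([CH2-:5])=[CH:3]/C#N.N#C[C:2]#[CH:1]>>C[N:9]1[CH2:5][CH:1]=[C:2](C#N)[C@H:3]1C#N`

`C/[N+:9]([CH2-:5])=[CH:3]/C#N.CCO[C:2]#[CH:1]>>CCO[C:2]1=[CH:1][CH2:5][N:9](C)[C@@H:3]1C#N`

Taken from left to right as drawn, the one reaction is a 1,3-dipolar cycloaddition of an azomethine ylide to an alkyne and so is the other.

Single change between the two: the group on C2 of the alkyne, which is a cyano group in the cyano member and an ethoxy group, bound through its oxygen, in the ethoxy member. Note for later: C2 is itself one of the atoms whose bonds change, and the group stands directly on it on both sides of both reactions.

Left-hand side, each reaction: two molecules. One is the ylide, identical in the two members. N9 carries a methyl group and a formal positive charge, C5 is a methylene end with a formal negative charge, and C3, double-bonded to N9, bears one hydrogen and its own cyano group. The other is the alkyne, with the hydrogen on C1.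

Right-hand side, each reaction: one neutral molecule with a five-membered ring. Its ring atoms, in order, are N9, C5, C1, C2 and C3.

New on the right: C3-C2 and C5-C1. C2-C1, triple on the left, is a double bond on the right. The ylide's carbon-nitrogen double bond is a single bond there, and both formal charges are gone. The changed group now sits on a ring carbon, at one end of that double bond.

Both reaction energies are defined alike: the difference between the separate, relaxed molecules of the two sides, with the left-hand side subtracted; a difference of 1.0 kcal/mol or less is too close to call; above that, the lower reaction energy is the more negative or less positive one; the reaction energies compared are electronic ones, for the gas phase; the same structures, those optimised at B3LYP-D3(BJ)/def2-SVP, are used at both levels.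

At M06-2X/def2-TZVP the cyano member shows a reaction energy of -72.8 kcal/mol, the ethoxy member one of -80.7 kcal/mol: the ethoxy member is lower in reaction energy by 7.9 kcal/mol.

The reaction energies at ωB97M-V/def2-TZVP are -78.1 kcal/mol (the cyano member) and -86.4 kcal/mol (the ethoxy member); the two differ by 8.3 kcal/mol, with the ethoxy member the lower.

On paper, the ethoxy member's reaction forwards and the cyano member's backwards add up to an exchange, whose energy is the ethoxy member's reaction energy less the cyano member's.

The shifts from M06-2X/def2-TZVP to ωB97M-V/def2-TZVP are -5.3 kcal/mol (the cyano member) and -5.7 kcal/mol (the ethoxy member); the difference reads -7.9 kcal/mol at M06-2X/def2-TZVP and -8.3 kcal/mol at ωB97M-V/def2-TZVP and so changes by 0.4 kcal/mol.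

The count for this class covers 545 pairs built from 374 reactions: this change of level shifts a reaction energy by 5.4 kcal/mol and the difference within a pair by 0.3 kcal/mol, median sizes; in eight pairs out of ten the difference changes by at most 0.9 kcal/mol; for the 467 pairs that can be ranked at M06-2X/def2-TZVP, the ranking at ωB97M-V/def2-TZVP is the same in 461, reversed in none and too close to call in 6; this pair is part of that count.

For one more pair from the class, the difference at M06-2X/def2-TZVP is kept as the estimate at ωB97M-V/def2-TZVP, with 0.9 kcal/mol either way covering eight cases out of ten; the ranking is kept in 461 of 467 ranked pairs; the 0.3 kcal/mol of a difference compares with 5.4 kcal/mol for a reaction energy on its own: at least double; the accuracy of either level is not what these counts test.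

Carried over unchanged, this pair's difference would be off by 0.4 kcal/mol, within the 0.9 kcal/mol allowed; and the ethoxy member keeps the lower reaction energy from M06-2X/def2-TZVP to ωB97M-V/def2-TZVP.

How often such an estimate holds was counted on some computed cases of the class; for further cases it may hold less often.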